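`COC(=O)c1ccc([S@@:7](=O)[O:8][CH2:4][CH:9]=[CH2:3])cc1>>COC(=O)c1ccc([S:7](=O)([CH2:3][CH:9]=[CH2:4])=[O:8])cc1`

`O=[S@:7](c1cccc(Cl)c1)[O:8][CH2:4][CH:9]=[CH2:3]>>O=[S:7](c1cccc(Cl)c1)([CH2:3][CH:9]=[CH2:4])=[O:8]`

Each of the two reactions drawn here, read from left to right, is a [2,3] rearrangement of an allyl sulfinate to an allyl sulfone.

The single change between the two structures is the aryl ring on S7: the 4-(methoxycarbonyl)phenyl member carries a 4-(methoxycarbonyl)phenyl ring there, and the 3-chlorophenyl member carries a 3-chlorophenyl ring. Each starting molecule is an aryl allyl sulfinate. S7 holds the aryl ring, an unlabelled oxygen drawn with a double bond, and O8 drawn with a single bond. O8 is bonded to C4, a methylene carbon; C4 is bonded to C9, which carries one hydrogen; and C9 is joined to the terminal methylene carbon C3 by a double bond. In both reactions the new bond C3-S7 forms and C4-O8 breaks. C3-C9 drops to a single bond, C9-C4 rises to a double bond, and O8-S7 rises to a double bond. At the transition state the reacting atoms form a ring of five atoms: S7, O8, C4, C9 and C3. The changed aryl group is bonded directly to S7, an atom that gains a bond, and no bond of the aryl ring changes. In the 4-(methoxycarbonyl)phenyl member the methoxycarbonyl group stands on the ring carbon opposite the one bonded to S7. In the 3-chlorophenyl member the chlorine stands two ring positions round from that carbon. Each product is an aryl allyl sulfone: S7 holds the aryl ring, two oxygens and C3, and the chain ends in the methylene carbon C4, double-bonded to C9.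

No lower barrier is named where the two lie within 1.0 kcal/mol; the geometries come from B3LYP-D3(BJ)/def2-SVP for both levels; the numbers compared are electronic energies in the gas phase; both members' barriers are counted from the reactant at its lowest located minimum. At B3LYP-D3(BJ)/def2-SVP the calculation gives 35.0 kcal/mol for the 4-(methoxycarbonyl)phenyl member and 36.4 kcal/mol for the 3-chlorophenyl member: the 4-(methoxycarbonyl)phenyl member has the lower barrier, by 1.4 kcal/mol. At ωB97M-V/def2-TZVP one finds a barrier of 36.2 kcal/mol for the 4-(methoxycarbonyl)phenyl member and of 37.2 kcal/mol for the 3-chlorophenyl member; with 1.0 kcal/mol between the two, the barriers are too close to call. The change from B3LYP-D3(BJ)/def2-SVP to ωB97M-V/def2-TZVP moves the 4-(methoxycarbonyl)phenyl member's barrier by +1.2 kcal/mol and the 3-chlorophenyl member's by +0.8 kcal/mol; with its sign, as the 3-chlorophenyl member's barrier less the 4-(methoxycarbonyl)phenyl member's, the gap reads +1.4 kcal/mol and then +1.0 kcal/mol: a move of 0.4 kcal/mol. Over 69 counted pairs, made of 54 reactions of this class, the same change of level moves a barrier by 1.2 kcal/mol in the median and a pair's gap by 0.5 kcal/mol, sizes without sign; eight of ten gaps move by 0.9 kcal/mol or less; the order that is called at B3LYP-D3(BJ)/def2-SVP, in 43 pairs, stands at ωB97M-V/def2-TZVP in 36, is turned round in none and is too close to call in 7; this pair is one of those counted. Where a further pair of the class comes in, the gap at ωB97M-V/def2-TZVP is estimated as the gap at B3LYP-D3(BJ)/def2-SVP, plus or minus 0.9 kcal/mol in eight cases of ten; against a gap's 0.5 kcal/mol, a barrier's own median move is 1.2 kcal/mol: twice as much or more; what is counted is what the change of level does to a pair's gap, not the error of either level. With 0.4 kcal/mol, the move of this pair's gap lies within the allowance of 0.9 kcal/mol; the 4-(methoxycarbonyl)phenyl member has the lower barrier at B3LYP-D3(BJ)/def2-SVP; at ωB97M-V/def2-TZVP the two are too close to call.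

How often such an estimate holds was counted on some computed cases of the class; for further cases it may hold less often.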